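The bonds to make and break stand in `C[C@]12C[C@H]1[O:4][CH2:1]2>>C[C@]12C[C@H]1[O+:4]=[C-:1]2.[H][H]`: H1a-H1b forms, and C1-H1a and C1-H1b break. What changes in this step is this: a hydrogen-hydrogen bond forms, two carbon-hydrogen bonds break and a carbon-oxygen single bond becomes a double bond; the class of this step holds steps that start from one molecule, taken from two public data sets and computed anew, that share one pattern of such changes with it. For the class it counts which bonds change and which of them share an atom, nothing else in the molecule; no member has more than 8 non-hydrogen atoms. The reactant `C[C@@]12[CH2:1][O:4][C@@H]1C2` is a saturated bicycle of five ring atoms with one methyl group. A four-membered ring, made of O4, C1 and two further carbons, shares its carbon-carbon edge with a three-membered all-carbon ring. Of the two fusion carbons, one bears the methyl group and is bonded to C1; the other bears one hydrogen and is bonded to O4. The third carbon of the three-membered ring is a methylene group. C1 is a methylene carbon as well: it carries H1a and H1b, and its two ring neighbours are O4 and the methyl-bearing fusion carbon. O4 is uncharged, with C1 and the hydrogen-bearing fusion carbon as its neighbours. The two hydrogens end up in `[H][H]`, a separate molecule of dihydrogen. In the other product, `C[C@@]12[C-:1]=[O+:4][C@@H]1C2`, O4-C1 rises to a double bond inside the four-membered ring; O4 carries a formal positive charge, and C1, bare of hydrogen, a formal negative charge. The two barriers are taken from the minimum at the reactant end of the path; one level serves throughout, B3LYP-D3(BJ)/def2-SVP in the gas phase, for geometries and harmonic frequencies too; in this class one molecule passes through the saddle point. The energy that vibrations keep at absolute zero, the zero-point energy, differs between starting point and saddle point: that difference is added to the electronic barrier. The electronic barrier of this step, 89.3 kcal/mol, becomes 82.3 kcal/mol with zero-point energy: the correction amounts to -7.0 kcal/mol. Among 64 steps of this class the correction runs from -7.0 kcal/mol to -6.3 kcal/mol in four cases of five, with -6.6 kcal/mol as its median; the step told here lies at the lower end of that range. The rule to carry over: electronic barrier less 6.6 kcal/mol gives the barrier with zero-point energy, within 0.4 kcal/mol for at least four in five counted steps. 89.3 kcal/mol less 6.6 kcal/mol leaves 82.7 kcal/mol; computed: 82.3 kcal/mol; the gap, 0.4 kcal/mol, lies inside the margin.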